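I look at the two drawn molecules the way the forecaster did. The forecaster thought at once of a ring closure between a three-atom unit and an alkene, giving a five-membered ring. The forecaster reasoned that the nitrogen end with the methyl group and the formal negative charge would be the attacking end. It reasoned that the methylene carbon of the alkene would be the place that such an end attacks. The forecaster argued that the carbon bearing the two cyano groups should take up negative charge with ease, and that the bond to it could therefore stay long. From this it guessed a shorter nitrogen-carbon contact and a longer carbon-carbon contact at the saddle point. The forecaster pictured a reactive pair and a strongly energy-releasing ring closure, so the barrier should be low but positive. The forecaster concluded that the saddle point would come early.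

Now I go through it myself, one item at a time. I fix the names: partner A is `C[N-:1][N+:5]#[C:2]C(C)=O`, which bears N1, C2 and N5, and partner B is `[CH2:9]=[C:3](C#N)C#N`, which bears C3 and C9. From the drawings I read the changes. C2-C3 forms. N1-C9 forms. The product is the ring `CC(=O)C1=NN(C)CC1(C#N)C#N`. On the course of the path, the path runs in one stage.

I start with geometry. The optimised saddle point has C2-C3 measuring 2.61 Å at the transition state. The forecast of 2.55 Å for C2-C3 is 0.06 Å shorter than the calculated value and counts as a hit. I commit to that and move to the other contact. There I find N1-C9 measuring 2.05 Å. For this second distance, the forecast of 2.15 Å for N1-C9 is 0.10 Å longer than the calculated value and counts as a hit. As reference points I note C2-C3 measuring 1.56 Å at the product end of the path and N1-C9 measuring 1.46 Å.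

Next question: how far have the bonds come? I need a convention: bond orders are Wiberg bond orders in the IAO basis and charges are IAO charges, at B3LYP-D3(BJ)/def2-SVP. With that settled, C2-C3 has covered 15% of the way to its product bond order at the transition state, and N1-C9 has covered 36% of the way to its product bond order. I also note that the two forming bonds have made 25% of their change in bond order on average. The computed measure of evenness is a synchronicity of 0.58 at the transition state. Where on the path does that put the saddle point? The blind forecast that the transition state would be early holds: the saddle point is early.

Which way do electrons move? In the calculation partner A has given up 0.25 e of charge at the transition state. The frontier orbitals come next: the gap from the HOMO of partner A to the LUMO of partner B at B3LYP-D3(BJ)/def2-SVP, 3.5 eV, is smaller than the gap from the HOMO of partner B to the LUMO of partner A at B3LYP-D3(BJ)/def2-SVP, 7.1 eV.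

Now the energies. The convention before anything else: the level is ωB97M-V/def2-TZVP//B3LYP-D3(BJ)/def2-SVP in the gas phase and the energies are given in electronic energy, unless something else is named; a barrier is counted from the separated molecules. I split the climb into its parts, and the 10.6 kcal/mol of electronic energy to distort partner A, the 5.3 kcal/mol of electronic energy to distort partner B and the electronic interaction energy of -20.6 kcal/mol between them add up to the barrier of -4.7 kcal/mol in electronic energy above the separated molecules at B3LYP-D3(BJ)/def2-SVP in the gas phase. Does a continuum medium change it? I check one case: going from the gas phase to the SMD (solvation model based on density) continuum model of acetonitrile at B3LYP-D3(BJ)/def2-SVP, in electronic energy, moves the barrier, counted from the separated molecules, by 0.2 kcal/mol, which counts as about the same. The ring closure itself has a reaction energy in electronic energy between the separate, relaxed molecules of the two sides at ωB97M-V/def2-TZVP//B3LYP-D3(BJ)/def2-SVP in the gas phase that comes to -64.9 kcal/mol.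

What remains is the height of the saddle point. Computed, it is a 0.0 kcal/mol barrier in electronic energy above the separated molecules at ωB97M-V/def2-TZVP//B3LYP-D3(BJ)/def2-SVP in the gas phase. On that number, the blind forecast of 8.0 kcal/mol for the barrier in electronic energy above the separated molecules at ωB97M-V/def2-TZVP//B3LYP-D3(BJ)/def2-SVP in the gas phase lies 8.0 kcal/mol over the calculated value.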